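`C[C:5](=[O:4])[O:7][CH2:9][CH2:8]C(F)(F)F`

Notes to self: four acetate esters, one elimination. In every member the acetate oxygen O7 sits on C9, and the neighbouring carbon C8 carries the hydrogen H8. The carbonyl oxygen O4 sits on C5, and C5 is joined to O7. The group on O7 is what varies, and the differences show up on or next to C8.

In `C[C:5](=[O:4])[O:7][CH2:9][CH2:8]C(F)(F)F`, the 3,3,3-trifluoropropyl member, C9 is a methylene and C8 bears a trifluoromethyl group. In `C=C[CH2:8][CH2:9][O:7][C:5](C)=[O:4]`, the but-3-enyl member, C9 is again a methylene and C8 is attached directly to a carbon-carbon double bond. In `C[C:5](=[O:4])[O:7][CH2:9][CH2:8]CCl`, the 3-chloropropyl member, C9 is a methylene too, and C8 bears a methylene with chlorine on it. `C[C:5](=[O:4])[O:7][CH:9]1CC[CH2:8]1`, the cyclobutyl member, is a different case as drawn: C8 and C9 both sit in a four-membered ring, and O7 hangs on that ring at C9. So there are two groups by drawing: three open chains with the variation on C8, and one ring that holds both C8 and C9.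

The change is the same in all four. The H8-O4 bond forms, the H8-C8 bond breaks, and the C9-O7 bond breaks too. C8-C9 rises to a double bond, O7-C5 rises to a double bond, and C5-O4 drops to a single bond. The reacting atoms H8, C8, C9, O7, C5 and O4 form a ring of six atoms at the transition state. Written out for the but-3-enyl member: `C=C[CH2:8][CH2:9][O:7][C:5](C)=[O:4]>>C=C[CH:8]=[CH2:9].C[C:5](=[O:7])[OH:4]`. That member gives the diene `C=CC=C`, the cyclobutyl member keeps its ring as `C1=CCC1`, and each member also gives the acid `CC(=O)O`.

What would one expect from the drawings alone? The forecaster reasoned that positive charge would build on C9 as C9-O7 stretches. The forecaster reasoned that help for the forming alkene or for that charge would make the barrier smaller, and that electron withdrawal from the chain or a costly alkene would make it bigger. The forecaster expected that the but-3-enyl member would have the smallest barrier, since the forming double bond would be conjugated with the one next to C8. The forecaster reasoned that the 3-chloropropyl member would come next, since chlorine should withdraw electrons only mildly. The forecaster reasoned that the 3,3,3-trifluoropropyl member would stand above that, since the trifluoromethyl group should withdraw them much more strongly. The forecaster judged that the cyclobutyl member would have the biggest barrier, since the cost of a double bond in the small ring should outweigh the help of a secondary C9.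

Energies now, one convention for all of them: what follows is electronic energy at ωB97M-V/def2-TZVP on geometries from B3LYP-D3(BJ)/def2-SVP in the gas phase wherever nothing else is named, with each barrier counted from the reactant at its lowest located minimum. The blind forecast that the barriers would rise in the order the but-3-enyl member, the 3-chloropropyl member, the 3,3,3-trifluoropropyl member and the cyclobutyl member does not hold: in rising order of the barrier in electronic energy above the reactant at its lowest located minimum at ωB97M-V/def2-TZVP//B3LYP-D3(BJ)/def2-SVP in the gas phase: the 3,3,3-trifluoropropyl member, 49.4 kcal/mol, and the but-3-enyl member, 49.9 kcal/mol, about the same; the 3-chloropropyl member, 52.2 kcal/mol; the cyclobutyl member, 54.2 kcal/mol. Across the four, the calculation leaves a range of 4.8 kcal/mol between the lowest and the highest value of the barrier in electronic energy above the reactant at its lowest located minimum at ωB97M-V/def2-TZVP//B3LYP-D3(BJ)/def2-SVP in the gas phase in the series. Beside it stands a range of 4.3 kcal/mol between the lowest and the highest value of the barrier in electronic energy above the reactant at its lowest located minimum at B3LYP-D3(BJ)/def2-SVP in the gas phase in the series.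

One quantity at a time, starting with what each elimination costs overall. In rising order of the reaction energy in electronic energy between the separate, relaxed molecules of the two sides at ωB97M-V/def2-TZVP//B3LYP-D3(BJ)/def2-SVP in the gas phase: the but-3-enyl member, 14.0 kcal/mol; the 3-chloropropyl member, 18.9 kcal/mol; the 3,3,3-trifluoropropyl member, 20.1 kcal/mol; the cyclobutyl member, 24.2 kcal/mol. Does the reaction energy go along with the barrier here? Among the four members, in four of the five pairs that differ in both, the lower barrier in electronic energy above the reactant at its lowest located minimum at ωB97M-V/def2-TZVP//B3LYP-D3(BJ)/def2-SVP in the gas phase goes with the lower reaction energy between the separate, relaxed molecules of the two sides, in the other one with the higher.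

Next, distances in the ring at the transition state. Take the breaking carbon-oxygen bond: in rising order of the length of C9-O7 at the transition state: the 3,3,3-trifluoropropyl member, 1.84 Å; the but-3-enyl member, 1.89 Å; the 3-chloropropyl member, 1.93 Å; the cyclobutyl member, 2.04 Å. Does the C9-O7 distance go along with the barrier? Among the four members, in every pair that differs in both, the lower barrier in electronic energy above the reactant at its lowest located minimum at ωB97M-V/def2-TZVP//B3LYP-D3(BJ)/def2-SVP in the gas phase goes with the shorter C9-O7 distance at the transition state.

Now the hydrogen's old bond to carbon, at the same point on the path. The optimised structures have an H8-C8 distance of 1.45 Å at the transition state of the 3,3,3-trifluoropropyl member and an H8-C8 distance of 1.36 Å at the transition state of the but-3-enyl member. The other two have an H8-C8 distance of 1.39 Å at the transition state of the 3-chloropropyl member and an H8-C8 distance of 1.32 Å at the transition state of the cyclobutyl member. Does the H8-C8 distance go along with the barrier? Among the four members, in every pair that differs in both, the lower barrier in electronic energy above the reactant at its lowest located minimum at ωB97M-V/def2-TZVP//B3LYP-D3(BJ)/def2-SVP in the gas phase goes with the longer H8-C8 distance at the transition state; in one further pair the barrier differs though that distance does not.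

How far each bond has changed needs one more convention: the bond orders are of Wiberg's kind, in the IAO basis, at B3LYP-D3(BJ)/def2-SVP. The transition state is central in all four members. C9-O7 stands at 48% of its change in bond order at the transition state of the 3,3,3-trifluoropropyl member, and at the transition state of the 3,3,3-trifluoropropyl member, H8-C8 and H8-O4 are about equally far along. At the transition state of the 3-chloropropyl member, H8-C8 and C9-O7 are about equally far along, and C9-O7 and H8-O4 are about equally far along at the transition state of the 3-chloropropyl member. C9-O7 and H8-O4 are about equally far along at the transition state of the but-3-enyl member. In the ring, C9-O7 stands at 64% of its change in bond order at the transition state of the cyclobutyl member. Beside that, H8-C8 stands at 54% of its change in bond order, and H8-O4 stands at 48% of its change in bond order.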